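Reading the drawn structures: `c1csc(/[CH:4]=[CH:8]/[CH:2]=[CH2:9])c1.N#C/[CH:7]=[CH:5]\C#N>>N#C[C@@H:7]1[CH2:9][CH:2]=[CH:8][C@H:4](c2cccs2)[C@@H:5]1C#N`. C4 carries a thiophene ring, and C9 at the other end of the chain is a bare methylene end. C8 and C2 between them carry only hydrogen. On the other molecule, C5 and C7 each carry one cyano group.

The step drawn here, read from left to right, is a Diels-Alder reaction.

Two bonds form, C9-C7 and C4-C5. C7 is joined to C5, and C4 is joined through C8 and C2 to C9, so a six-membered ring closes. C2-C8 rises to a double bond, and C9-C2, C8-C4 and C7-C5 each drop to a single bond. In the product ring the thiophene ring stays on C4, and the cyano groups stay on C5 and C7. The transition state here is endo, with cyano as the reference group, and its reacting atoms form a ring of six atoms.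

So, for my own later use: how high is this saddle point? And what happens to "the barrier" when one and the same saddle point gets quoted in different kinds of energy? Which number goes with which setting?

Convention for these notes: what follows is electronic energy at ωB97M-V/def2-TZVP on geometries from B3LYP-D3(BJ)/def2-SVP in the gas phase, with each barrier counted from the separated molecules, wherever nothing else is named. The starting entry for this step is a barrier of 15.5 kcal/mol in electronic energy above the separated molecules at ωB97M-V/def2-TZVP//B3LYP-D3(BJ)/def2-SVP in the gas phase.

Now up the ladder of energy kinds, one rung at a time. The next rung carries a barrier of 17.1 kcal/mol in electronic energy with zero-point energy above the separated molecules at ωB97M-V/def2-TZVP//B3LYP-D3(BJ)/def2-SVP in the gas phase. Then comes a barrier of 16.4 kcal/mol in enthalpy above the separated molecules at ωB97M-V/def2-TZVP//B3LYP-D3(BJ)/def2-SVP in the gas phase.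

Free energy is the next stop, and it opens with a barrier of 30.3 kcal/mol in free energy (harmonic, 1 atm) above the separated molecules at ωB97M-V/def2-TZVP//B3LYP-D3(BJ)/def2-SVP in the gas phase. Changing the treatment of the low modes brings a barrier of 31.1 kcal/mol in free energy (low modes after Grimme, 1 atm) above the separated molecules at ωB97M-V/def2-TZVP//B3LYP-D3(BJ)/def2-SVP in the gas phase.

One setting remains, the standard state. For dissolved molecules, the standard state is the fixed reference concentration at which every species is counted, where a gas is counted at a reference pressure. With the harmonic treatment, that change of reference brings a barrier of 28.4 kcal/mol in free energy (harmonic, 1 M) above the separated molecules at ωB97M-V/def2-TZVP//B3LYP-D3(BJ)/def2-SVP in the gas phase. With the low-mode treatment, the same change brings a barrier of 29.2 kcal/mol in free energy (low modes after Grimme, 1 M) above the separated molecules at ωB97M-V/def2-TZVP//B3LYP-D3(BJ)/def2-SVP in the gas phase.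

Last question: where does the step lead?

The path shows a reaction energy that comes to -33.6 kcal/mol in electronic energy between the minima at the two ends of the path at B3LYP-D3(BJ)/def2-SVP in the gas phase.

The step shows a reaction energy that comes to -42.2 kcal/mol in electronic energy between the minima at the two ends of the path at ωB97M-V/def2-TZVP//B3LYP-D3(BJ)/def2-SVP in the gas phase.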